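How high is the barrier of this step, when one and the same saddle point can be quoted as several different numbers?

Let us begin with the drawing and leave the energies for later: `C=C[N:2]=[N+:3]=[N-:6].Clc1cccc([C:1]#[CH:7])c1>>C=C[n:2]1[n:3][n:6][cH:7][c:1]1-c1cccc(Cl)c1`. On the left, a vinyl group sits on N2, and N2 starts the chain of three nitrogens that runs through N3 to N6. On the right, a chlorophenyl ring sits on C1, with its chlorine meta to that link, while C7 carries a hydrogen. Two bonds form, N2-C1 and N6-C7. The product contains a five-membered ring.

As drawn, from left to right, this step is a 1,3-dipolar cycloaddition of an azide to an alkyne.

What might one expect from these structures alone? The forecaster reasoned that the azide would have to bend and the alkyne would have to distort out of linearity before the orbitals overlap well. It expected the vinyl group to give up part of its conjugation in that bend. To the forecaster the chlorine would matter only mildly. This regiochemistry should carry a somewhat higher barrier than the alternative. For the energy of the whole step, the forecaster reasoned that two pi bonds would be traded for two new sigma bonds. It expected further gain from a triazole conjugated with the vinyl group and the aryl ring.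

For the energies below, unless the sentence names something else, read every energy as electronic energy at ωB97M-V/def2-TZVP on geometries from B3LYP-D3(BJ)/def2-SVP in the gas phase and every barrier as measured from the separated molecules.

For the barrier you asked about, the calculation finds a barrier of 19.8 kcal/mol at ωB97M-V/def2-TZVP//B3LYP-D3(BJ)/def2-SVP in the gas phase, in electronic energy, above the separated molecules.

The blind forecast of 26.0 kcal/mol for the barrier in electronic energy above the separated molecules at ωB97M-V/def2-TZVP//B3LYP-D3(BJ)/def2-SVP in the gas phase was 6.2 kcal/mol too high.

Now comes the answer to your puzzle about several numbers. We leave the structures alone and change the level of theory used for their energies. With the saddle point and the minima on both sides kept as optimised at B3LYP-D3(BJ)/def2-SVP, the barrier in electronic energy above the separated molecules in the gas phase comes to 13.3 kcal/mol at B3LYP-D3(BJ)/def2-SVP, 17.0 kcal/mol at B3LYP-D3(BJ)/def2-TZVP, 19.1 kcal/mol at ωB97X-D/6-311+G(d,p), 21.4 kcal/mol at ωB97X-D/def2-TZVP and 19.8 kcal/mol at ωB97M-V/def2-TZVP.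

Each of these values can be set against the level that produced the geometries. Take the first comparison: set against B3LYP-D3(BJ)/def2-SVP, B3LYP-D3(BJ)/def2-TZVP//B3LYP-D3(BJ)/def2-SVP raises the barrier, counted from the separated molecules, by 3.7 kcal/mol; both barriers are in electronic energy in the gas phase. In a second comparison, set against B3LYP-D3(BJ)/def2-SVP, ωB97X-D/6-311+G(d,p)//B3LYP-D3(BJ)/def2-SVP raises the barrier, counted from the separated molecules, by 5.8 kcal/mol; both barriers are in electronic energy in the gas phase. In a third, set against B3LYP-D3(BJ)/def2-SVP, ωB97X-D/def2-TZVP//B3LYP-D3(BJ)/def2-SVP raises the barrier, counted from the separated molecules, by 8.1 kcal/mol; both barriers are in electronic energy in the gas phase.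

Now for the medium, which is one more thing to state beside any barrier. The barrier, counted from the separated molecules, rises by 1.9 kcal/mol on the way from the gas phase into a conductor-like polarizable continuum model of acetonitrile, at B3LYP-D3(BJ)/def2-SVP, in electronic energy, and the barrier, counted from the separated molecules, moves by 0.8 kcal/mol on the way from the gas phase into the SMD (solvation model based on density) continuum model of acetonitrile, at B3LYP-D3(BJ)/def2-SVP, in electronic energy: the two values count as about the same. Then the other solvent: the barrier, counted from the separated molecules, rises by 1.1 kcal/mol on the way from the gas phase into a conductor-like polarizable continuum model of toluene, at B3LYP-D3(BJ)/def2-SVP, in electronic energy, and the barrier, counted from the separated molecules, moves by 0.1 kcal/mol on the way from the gas phase into the SMD (solvation model based on density) continuum model of toluene, at B3LYP-D3(BJ)/def2-SVP, in electronic energy: the two values count as about the same.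

Where, finally, does the step lead?

The step ends with a reaction energy of -66.7 kcal/mol at ωB97M-V/def2-TZVP//B3LYP-D3(BJ)/def2-SVP in the gas phase, in electronic energy, between the minima at the two ends of the path. Its geometry level returns a reaction energy of -64.2 kcal/mol at B3LYP-D3(BJ)/def2-SVP in the gas phase, in electronic energy, between the minima at the two ends of the path. The step also shows a reaction energy of -70.8 kcal/mol at ωB97M-V/def2-TZVP//B3LYP-D3(BJ)/def2-SVP in the gas phase, in electronic energy, between the separate, relaxed molecules of the two sides.

The blind forecast of -55.0 kcal/mol for the reaction energy in electronic energy between the separate, relaxed molecules of the two sides at ωB97M-V/def2-TZVP//B3LYP-D3(BJ)/def2-SVP in the gas phase was 15.8 kcal/mol too high.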